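Which bonds change when this chlorine-bearing ketene meets this trifluoromethyl aldehyde, and how much room should I leave on its barrier?

Let us begin with the drawing, `O=[C:5]=[CH:2]Cl.FC(F)(F)[CH:4]=[O:6]>>O=[C:5]1[C@H:2](Cl)[C@H:4](C(F)(F)F)[O:6]1`, and with what sits on the reacting atoms. On the ketene, C2 carries a chlorine atom and one hydrogen, and its neighbour C5 carries a terminal oxygen, an atom left without a label. On the aldehyde, C4 carries a trifluoromethyl group and one hydrogen, and O6 is the carbonyl oxygen, bonded to C4 alone.

The step drawn here, read from left to right, is a [2+2] cycloaddition of a ketene with a carbonyl compound to a beta-lactone.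

Now take the two molecules in turn. In `O=[C:5]=[CH:2]Cl`, C5 has a double bond to each of its two neighbours, C2 and the terminal oxygen. In `[O:6]=[CH:4]C(F)(F)F`, the one double bond is C4-O6, and the three fluorine atoms all stand on the carbon next to C4.

Two bonds form in this step. C2-C4 forms between the ketene carbon that carries chlorine and the aldehyde carbon. C5-O6 forms between the central ketene carbon and the aldehyde oxygen. C2-C5 drops to a single bond, and C4-O6 drops to a single bond. The double bond from C5 to the terminal oxygen stands on both sides of the arrow, and no bond breaks outright.

What is new in `O=[C:5]1[O:6][C@@H:4](C(F)(F)F)[C@H:2]1Cl` is a ring of four atoms: C5, C2, C4 and O6 in turn. C5 now bears O6 and keeps its terminal oxygen, C2 bears chlorine and C4 the trifluoromethyl group, and C2 and C4 are both drawn as stereocentres.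

The geometries come from B3LYP-D3(BJ)/def2-SVP; the barriers, electronic energies in the gas phase, count from the separated molecules. This step's barrier is 12.4 kcal/mol at B3LYP-D3(BJ)/def2-SVP and 15.4 kcal/mol at B3LYP-D3(BJ)/def2-TZVP: it moves by +3.0 kcal/mol. For that change the class's median is +3.0 kcal/mol over 357 steps computed alike; eight of ten lie between +2.2 kcal/mol and +4.1 kcal/mol; this step lies inside that span. For a next step of this class computed alike: add the class's median to the barrier at B3LYP-D3(BJ)/def2-SVP and allow for 1.1 kcal/mol: so near the sum came to the barrier at B3LYP-D3(BJ)/def2-TZVP in eight of ten or more of these steps. Tried on this step: 15.4 kcal/mol expected, 15.4 kcal/mol found at B3LYP-D3(BJ)/def2-TZVP: off by 0.0 kcal/mol, inside the allowance.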